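`[CH2:8]=[N+:2]=[N-:1].CC(C)[C:5]#[CH:7]>>CC(C)[C:5]1=[CH:7][N:1]=[N:2][CH2:8]1`

`CC[CH:8]=[N+:2]=[N-:1].CC(C)[C:5]#[CH:7]>>CC[C@H:8]1[N:2]=[N:1][CH:7]=[C:5]1C(C)C`

The pair shown is made of two reactions of a single class: from left to right as drawn, a 1,3-dipolar cycloaddition of a diazo compound to an alkyne each time.

Both reactions have the same alkyne on the left-hand side: C5 and C7 share a triple bond, C5 carries an isopropyl group and C7 carries a hydrogen atom. Beside this alkyne stands, in each reaction, a diazo compound with the chain C8, N2, N1, in which N2 bears a positive and N1 a negative formal charge. The right-hand side of each reaction is one neutral molecule with a five-membered ring of C5, C7, N1, N2 and C8. Two bonds form, C8-C5 and N1-C7. The bond C8-N2 drops to a single bond, and C5-C7, a triple bond on the left-hand side, is a double bond on the right-hand side; no drawn link between two atoms is gone. The one changed group sits on C8: the hydrogen member has a hydrogen atom in that place, the ethyl member an ethyl group. On both sides of each reaction this group is bonded directly to C8, an atom whose bonds change. In the right-hand side of the ethyl member, C8 is a stereocentre, drawn with one configuration.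

The same structures, optimised at B3LYP-D3(BJ)/def2-SVP, are used for both kinds of energy, and the harmonic frequencies come from that level; what is compared throughout is the reaction energy at B3LYP-D3(BJ)/def2-SVP in the gas phase; lower means more negative or less positive, and a lower member is named only where the two differ by more than 1.0 kcal/mol; one definition serves both members: right-hand side less left-hand side, taken between the separate, relaxed molecules of the two sides; free energy is meant at 298.15 K, with each molecule as an ideal gas at 1 atm; a product that is one molecule has less free motion than the two reactants had, and only the free energy counts that loss of entropy.

In electronic energy the hydrogen member shows a reaction energy of -54.2 kcal/mol, the ethyl member one of -56.9 kcal/mol, so that the ethyl member lies 2.7 kcal/mol lower.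

For the reaction energy in free energy the calculation returns -36.7 kcal/mol for the hydrogen member and -37.8 kcal/mol for the ethyl member: a difference of 1.1 kcal/mol, and the ethyl member lies lower.

The difference, the ethyl member's reaction energy less the hydrogen member's, is what a formal exchange would cost or give: the ethyl member's reaction forwards together with the hydrogen member's backwards.

The step from electronic energy to free energy changes the reaction energy of the hydrogen member by +17.5 kcal/mol and that of the ethyl member by +19.1 kcal/mol: the difference goes from -2.7 kcal/mol to -1.1 kcal/mol, a change of 1.6 kcal/mol.

For 329 pairs from 315 reactions of the class, this change of the kind of energy shifts a reaction energy by 17.5 kcal/mol and the difference within a pair by 0.5 kcal/mol, median sizes; in eight pairs out of ten the difference changes by at most 1.3 kcal/mol; 261 pairs can be ranked in electronic energy, and in free energy the ranking is unchanged in 231, reversed in none and lost, as too close, in 30; this pair was itself counted.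

In the case of one more pair from this class, carry the difference in electronic energy over unchanged; eight times out of ten the difference in free energy lies within 1.3 kcal/mol of that; the ranking is kept in 231 of 261 ranked pairs; for a single reaction energy the median shift is 17.5 kcal/mol, two times the difference's 0.5 kcal/mol or more; the accuracy of the harmonic treatment is not what these counts test.

The rule, applied to this pair, misses by 1.6 kcal/mol, outside the 1.3 kcal/mol allowed; the ethyl member stays the lower member, in electronic energy and in free energy.

How often such an estimate holds was counted on some computed cases of the class; for further cases it may hold less often.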